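When `C[C:1]#[N+:6][N-:3]c1ccccc1` meets `OC[C:2]#[CH:9]` and a ring closes, which carbon of the alcohol ends up bonded to nitrogen?

Good question. Both paths start from exactly these structures, so read them slowly. In the phenyl-bearing molecule, C1 carries a methyl group and is triply bonded to N6, and N6 is joined to N3, which carries the phenyl ring. N6 bears the formal positive charge and N3 the formal negative one. In the other molecule, C2 carries the hydroxymethyl group and is triply bonded to C9, the terminal carbon with its hydrogen. The two ends of the three-atom chain are C1 and N3, and the two ends of the other triple bond are C2 and C9. Each end of the chain takes one carbon of that triple bond. On either path the product holds a five-membered ring.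

The fork lies in the pairing. One path is drawn `C[C:1]#[N+:6][N-:3]c1ccccc1.OC[C:2]#[CH:9]>>C[c:1]1[n:6][n:3](-c2ccccc2)[c:2](CO)[cH:9]1`: C1-C9 forms and N3-C2 forms, and the product is `Cc1cc(CO)n(-c2ccccc2)n1`, with the substituted carbon at nitrogen. The other path is drawn `C[C:1]#[N+:6][N-:3]c1ccccc1.OC[C:2]#[CH:9]>>C[c:1]1[n:6][n:3](-c2ccccc2)[cH:9][c:2]1CO`: C1-C2 forms and N3-C9 forms, and the product is `Cc1nn(-c2ccccc2)cc1CO`, with the substituted carbon at carbon. Those are the names of the two paths. The same two kinds of bond, carbon to carbon and nitrogen to carbon, appear on both; what differs is who meets whom. Three things are open. How far have the new bonds come at each transition state? What barrier does each path show? And how do the charges at the two transition states compare?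

Charges are IAO charges and bond orders are Wiberg bond orders in the IAO basis, at B3LYP-D3(BJ)/def2-SVP. In the calculation, C1-C9 stands at 20% of its change in bond order at the transition state of the substituted carbon at nitrogen path, and N3-C2 stands at 11% of its change in bond order. Now the other pairing: C1-C2 stands at 16% of its change in bond order at the transition state of the substituted carbon at carbon path, and N3-C9 stands at 15% of its change in bond order. For those two bonds, C1-C2 and N3-C9 are about equally far along at the transition state of the substituted carbon at carbon path. The transition state is early in both paths.

Next comes the height of these saddle points. Unless something else is named, an energy here is an electronic energy at ωB97M-V/def2-TZVP on geometries from B3LYP-D3(BJ)/def2-SVP in the gas phase and a barrier is counted from the separated molecules. Setting the two paths side by side, from the substituted carbon at carbon path to the substituted carbon at nitrogen path the barrier in electronic energy above the separated molecules at ωB97M-V/def2-TZVP//B3LYP-D3(BJ)/def2-SVP in the gas phase goes down by 4.5 kcal/mol, from 6.5 kcal/mol to 2.0 kcal/mol. The substituted carbon at nitrogen path is favoured over the substituted carbon at carbon path, of the paths computed. And the two ring products? The reaction energy in electronic energy between the separate, relaxed molecules of the two sides at ωB97M-V/def2-TZVP//B3LYP-D3(BJ)/def2-SVP in the gas phase on the substituted carbon at carbon path, -110.3 kcal/mol, and that on the substituted carbon at nitrogen path, -111.0 kcal/mol, are about the same.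

Now the transition states themselves, one atom at a time. The two carbons of the alcohol carry -0.25 e on C9 at the transition state of the substituted carbon at nitrogen path and -0.01 e on C2. On the other path they carry -0.09 e on C2 at the transition state of the substituted carbon at carbon path and -0.21 e on C9. What of N3, the end of the chain that meets these carbons? The charge on N3 at the transition state of the substituted carbon at carbon path, -0.20 e, is more positive than that at the transition state of the substituted carbon at nitrogen path, -0.24 e. And what of C1, the other end of the chain? The charge on C1 at the transition state of the substituted carbon at carbon path, 0.05 e, is more negative than that at the transition state of the substituted carbon at nitrogen path, 0.10 e. Does the barrier go along with the charge on C1 at the transition state here? In this pair the lower barrier in electronic energy above the separated molecules at ωB97M-V/def2-TZVP//B3LYP-D3(BJ)/def2-SVP in the gas phase goes with the more positive charge on C1 at the transition state.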